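The question is how high the barrier of the step below lies, and how far that number differs from level to level on one set of geometries.

The step as drawn is `COC(=O)[N:8]=[N+:7]=[N-:2].c1coc(C[C:1]#[CH:5])n1>>COC(=O)[n:8]1[n:7][n:2][c:1](Cc2ncco2)[cH:5]1`. On the azide side, a methoxycarbonyl group sits on N8, N7 stands in the middle of the three-nitrogen chain, and N2 is the end that carries no substituent. On the alkyne side, a triple bond joins C5 and C1. C5 is the terminal carbon and bears hydrogen, while C1 bears a methylene group. That methylene group leads to a five-membered ring holding oxygen and nitrogen, and it is attached to the ring carbon between those two atoms. Across the arrow two bonds form, N8-C5 and N2-C1, and a new ring of five atoms closes. In the product, the methoxycarbonyl group stays on N8, hydrogen stays on C5 and the methylene group stays on C1. As drawn, from left to right, this step is a 1,3-dipolar cycloaddition of an azide to an alkyne.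

The saddle point and the minima on both sides were optimised at B3LYP-D3(BJ)/def2-SVP, and every other level here is a single point on those geometries. How high is the barrier at the level of the geometry, what does each other level give for this saddle point, and what reaction energy goes with each? For the energies, unless something else is named, barriers are counted from the separated molecules and given in electronic energy, in the gas phase, at B3LYP-D3(BJ)/def2-SVP.

The calculation assigns the step a barrier that comes to 13.6 kcal/mol above the separated molecules, in electronic energy at B3LYP-D3(BJ)/def2-SVP in the gas phase. Between its two sides lies a reaction energy of -71.1 kcal/mol between the separate, relaxed molecules of the two sides, in electronic energy at B3LYP-D3(BJ)/def2-SVP in the gas phase.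

What does PBE0-D3(BJ)/def2-SVP give, with the same basis set? The saddle point now stands at a barrier that comes to 13.8 kcal/mol above the separated molecules, in electronic energy at PBE0-D3(BJ)/def2-SVP//B3LYP-D3(BJ)/def2-SVP in the gas phase, and the step has a reaction energy of -80.1 kcal/mol between the separate, relaxed molecules of the two sides, in electronic energy at PBE0-D3(BJ)/def2-SVP//B3LYP-D3(BJ)/def2-SVP in the gas phase. Set against B3LYP-D3(BJ)/def2-SVP, PBE0-D3(BJ)/def2-SVP//B3LYP-D3(BJ)/def2-SVP moves the barrier, counted from the separated molecules, by 0.2 kcal/mol: the two values count as about the same; both barriers are in electronic energy in the gas phase.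

Two levels then share one other functional and differ in basis set. How high is the barrier at M06-2X/6-31G(d)? Here the step has a barrier that comes to 18.5 kcal/mol above the separated molecules, in electronic energy at M06-2X/6-31G(d)//B3LYP-D3(BJ)/def2-SVP in the gas phase. Its two sides are separated by a reaction energy of -75.5 kcal/mol between the separate, relaxed molecules of the two sides, in electronic energy at M06-2X/6-31G(d)//B3LYP-D3(BJ)/def2-SVP in the gas phase. Set against B3LYP-D3(BJ)/def2-SVP, M06-2X/6-31G(d)//B3LYP-D3(BJ)/def2-SVP raises the barrier, counted from the separated molecules, by 4.9 kcal/mol; both barriers are in electronic energy in the gas phase.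

And with the basis set of M06-2X/def2-TZVP? The same saddle point comes out at a barrier that comes to 23.2 kcal/mol above the separated molecules, in electronic energy at M06-2X/def2-TZVP//B3LYP-D3(BJ)/def2-SVP in the gas phase, and the step has a reaction energy of -66.2 kcal/mol between the separate, relaxed molecules of the two sides, in electronic energy at M06-2X/def2-TZVP//B3LYP-D3(BJ)/def2-SVP in the gas phase. Set against B3LYP-D3(BJ)/def2-SVP, M06-2X/def2-TZVP//B3LYP-D3(BJ)/def2-SVP raises the barrier, counted from the separated molecules, by 9.6 kcal/mol; both barriers are in electronic energy in the gas phase.

What does ωB97M-V/def2-TZVP assign, with the basis set of the level just named? The step has a barrier that comes to 20.4 kcal/mol above the separated molecules, in electronic energy at ωB97M-V/def2-TZVP//B3LYP-D3(BJ)/def2-SVP in the gas phase, together with a reaction energy of -69.5 kcal/mol between the separate, relaxed molecules of the two sides, in electronic energy at ωB97M-V/def2-TZVP//B3LYP-D3(BJ)/def2-SVP in the gas phase. Set against B3LYP-D3(BJ)/def2-SVP, ωB97M-V/def2-TZVP//B3LYP-D3(BJ)/def2-SVP raises the barrier, counted from the separated molecules, by 6.8 kcal/mol; both barriers are in electronic energy in the gas phase.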